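You ask: how high is the barrier of this step, and which number counts as the barrier?

Start with the drawing: `C/[CH:5]=[CH:8]/C1CCC1.C[C:10](=[O:4])[O:1][OH:6]>>C[C@@H:5]1[C@@H:8](C2CCC2)[O:6]1.C[C:10]([OH:4])=[O:1]`. On the left, C5 carries a methyl group and C8 carries a cyclobutyl group, and these two carbons share a double bond. In the other molecule, O6 sits at the end of a peroxy chain and bears H6. Its neighbour O1 is bonded to C10, and C10 also bears the carbonyl oxygen O4 and a methyl group. On the right, O6 bridges C5 and C8, while the former H6 sits on O4. So C5-O6, C8-O6 and H6-O4 form, and O6-H6 and O6-O1 break. C5-C8 drops to a single bond, C10-O4 drops to a single bond, and O1-C10 rises to a double bond.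

The step drawn here, read from left to right, is an epoxidation of an alkene by a peracid (the Prilezhaev reaction).

The forecaster reasoned that the two alkyl groups would make the alkene a better electron donor and lower the barrier. It reasoned that an unactivated peracid would keep the barrier from being especially low. The forecaster reasoned that the new carbon-oxygen bonds and the new oxygen-hydrogen bond would outweigh the lost oxygen-oxygen bond, alkene pi bond and peracid oxygen-hydrogen bond.

Now for the climb itself. What follows is electronic energy at ωB97M-V/def2-TZVP on geometries from B3LYP-D3(BJ)/def2-SVP in the gas phase, with each barrier counted from the separated molecules, wherever nothing else is named. The calculation finds a barrier of 20.8 kcal/mol at ωB97M-V/def2-TZVP//B3LYP-D3(BJ)/def2-SVP in the gas phase, in electronic energy, above the separated molecules. The blind forecast of 15.0 kcal/mol for the barrier in electronic energy above the separated molecules at ωB97M-V/def2-TZVP//B3LYP-D3(BJ)/def2-SVP in the gas phase was 5.8 kcal/mol too low.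

This is one saddle point, and its height depends on the kind of energy we quote. Adding the vibrational ground level gives a barrier of 20.7 kcal/mol at ωB97M-V/def2-TZVP//B3LYP-D3(BJ)/def2-SVP in the gas phase, in electronic energy with zero-point energy, above the separated molecules. The next kind of energy brings a barrier of 20.7 kcal/mol at ωB97M-V/def2-TZVP//B3LYP-D3(BJ)/def2-SVP in the gas phase, in enthalpy, above the separated molecules.

The next quantity of activation is the one that enters a rate expression. The plain harmonic treatment yields a barrier of 31.6 kcal/mol at ωB97M-V/def2-TZVP//B3LYP-D3(BJ)/def2-SVP in the gas phase, in free energy (harmonic, 1 atm), above the separated molecules. Handling the low modes differently yields a barrier of 33.1 kcal/mol at ωB97M-V/def2-TZVP//B3LYP-D3(BJ)/def2-SVP in the gas phase, in free energy (low modes after Grimme, 1 atm), above the separated molecules. A change of standard state in the harmonic treatment brings a barrier of 29.7 kcal/mol at ωB97M-V/def2-TZVP//B3LYP-D3(BJ)/def2-SVP in the gas phase, in free energy (harmonic, 1 M), above the separated molecules. The same change with the low modes handled differently brings a barrier of 31.2 kcal/mol at ωB97M-V/def2-TZVP//B3LYP-D3(BJ)/def2-SVP in the gas phase, in free energy (low modes after Grimme, 1 M), above the separated molecules.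

Now keep the structures and change the method: keeping the structures of the saddle point and of the minima on both sides as B3LYP-D3(BJ)/def2-SVP gave them, the barrier in electronic energy above the separated molecules in the gas phase is 9.6 kcal/mol at B3LYP-D3(BJ)/def2-SVP, 12.8 kcal/mol at B3LYP/6-31G(d), 22.7 kcal/mol at M06-2X/6-311+G(d,p), 17.9 kcal/mol at ωB97X-D/6-311+G(d,p) and 20.8 kcal/mol at ωB97M-V/def2-TZVP. Taking each method in turn, going from B3LYP-D3(BJ)/def2-SVP to B3LYP/6-31G(d)//B3LYP-D3(BJ)/def2-SVP, in electronic energy in the gas phase, raises the barrier, counted from the separated molecules, by 3.2 kcal/mol. Likewise, going from B3LYP-D3(BJ)/def2-SVP to M06-2X/6-311+G(d,p)//B3LYP-D3(BJ)/def2-SVP, in electronic energy in the gas phase, raises the barrier, counted from the separated molecules, by 13.1 kcal/mol. The third comparison is this: going from B3LYP-D3(BJ)/def2-SVP to ωB97X-D/6-311+G(d,p)//B3LYP-D3(BJ)/def2-SVP, in electronic energy in the gas phase, raises the barrier, counted from the separated molecules, by 8.3 kcal/mol.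

Last comes where the step leads. On that energy, the blind forecast of -55.0 kcal/mol for the reaction energy in electronic energy between the separate, relaxed molecules of the two sides at ωB97M-V/def2-TZVP//B3LYP-D3(BJ)/def2-SVP in the gas phase was 2.3 kcal/mol too low. The step has a reaction energy of -58.1 kcal/mol at ωB97M-V/def2-TZVP//B3LYP-D3(BJ)/def2-SVP in the gas phase, in electronic energy, between the minima at the two ends of the path. It also has a reaction energy of -58.3 kcal/mol at B3LYP-D3(BJ)/def2-SVP in the gas phase, in electronic energy, between the minima at the two ends of the path. It has, too, a reaction energy of -52.7 kcal/mol at ωB97M-V/def2-TZVP//B3LYP-D3(BJ)/def2-SVP in the gas phase, in electronic energy, between the separate, relaxed molecules of the two sides.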